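What happens to the atoms in `[H]/N=C/[N+:8](N)([O-:4])[C:1](N)=O>>[H]/N=C/[N:8](N)[O:4][C:1](N)=O`, and what barrier does this step have in two kinds of calculation?

C1-O4 is the bond to make and N8-C1 is the bond to break. In this step a carbon-oxygen bond forms and a carbon-nitrogen bond breaks; the steps of its class, steps that start from one molecule, taken from a public data set and computed anew, all share this pattern of bonds between the same elements. Membership goes by the changing bonds and by which of them share an atom, not by what else the molecule bears; the largest member has 10 non-hydrogen atoms.

Take the reactant atom by atom. It is a single open-chain molecule, and N8 stands at its centre: four neighbours sit on this nitrogen, and it carries a formal plus charge. Those neighbours are O4, C1, an amino nitrogen, and the carbon of an imine unit whose own nitrogen bears a hydrogen. O4 has N8 as its sole neighbour and carries a formal minus charge. C1 is a carbonyl carbon: beside N8 it bears a doubly bonded oxygen and an amino group of its own. C1 and O4, the two atoms of the new bond, are both attached to N8 in the drawing, one atom apart across that nitrogen.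

Now the product. C1-O4 is new: O4 now links N8 to C1 and is neutral. N8 is neutral as well, with three neighbours, and C1 bears O4, its carbonyl oxygen and its amino group.

The geometries come from B3LYP-D3(BJ)/def2-SVP; the barriers, electronic energies in the gas phase, count from the minimum at the reactant end of the path. This step's barrier is 15.0 kcal/mol at B3LYP/def2-SVP and 15.8 kcal/mol at B3LYP-D3(BJ)/def2-SVP: it moves by +0.8 kcal/mol. In its class, 145 steps computed alike, the same change comes to +0.8 kcal/mol in the median and to between +0.2 kcal/mol and +1.2 kcal/mol in eight of ten: this step lies inside that span. In eight of ten or more of these steps the class's median, added to the barrier at B3LYP/def2-SVP, gave the barrier at B3LYP-D3(BJ)/def2-SVP to within 0.6 kcal/mol: on a next step of the class computed alike allow for that much. This step itself: 15.0 kcal/mol at B3LYP/def2-SVP against 15.8 kcal/mol at B3LYP-D3(BJ)/def2-SVP, 0.8 kcal/mol apart; with the median added 15.8 kcal/mol, 0.0 kcal/mol apart: within the allowance. This step is itself among the 145 steps counted.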